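`c1ccc([C:6](Cc2cccnc2)=[O:1])cc1.[FeH2:3]<-1<-2(<-[NH:5](CC[P]1(c1ccccc1)c1ccccc1)CC[P:7]2(c1ccccc1)c1ccccc1)<-[C-]#[O+]`

I start with the ketone, where C6 carries O1, a phenyl ring and a pyridylmethyl group. No bond ties it to Fe3. Here is the step, phenyl pyridylmethyl ketone meeting an iron dihydride: `c1ccc([C:6](Cc2cccnc2)=[O:1])cc1.[FeH2:3]<-1<-2(<-[NH:5](CC[P]1(c1ccccc1)c1ccccc1)CC[P:7]2(c1ccccc1)c1ccccc1)<-[C-]#[O+]>>[FeH+:3]<-1<-2(<-[C-]#[O+])<-[P:7](c3ccccc3)(CC[NH:5]2CC[P]1(c1ccccc1)c1ccccc1)c1ccccc1.c1ccc([C@H:6](Cc2cccnc2)[O-:1])cc1`

At the start the two molecules form one complex. In the starting complex Fe3 holds carbon monoxide and an amine pincer with two diphenylphosphino arms. I also read H3a and H3b on Fe3, and H5 on N5. The step is a hydride transfer from iron to a carbonyl carbon, which gives an ion pair. As the drawing has it, C6-H3a forms while Fe3-H3a breaks. Behind both energies and geometries stands the neural network potential OrbMol v2. All three points were computed with paired spins, as a singlet.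

The forecaster saw the drawing, the kind of step, the method and a note on the starting form, and no number. The forecaster reasoned that H3a and H3b each weakened the other's bond to iron, leaving H3a very hydridic and ready to leave. It judged that carbon monoxide drew some density away but only moderated this, while the phosphine arms and the amine kept the iron rich and helped support the cationic fragment left behind. It judged C6 moderately electrophilic, with the pyridylmethyl side adding a mild inductive pull. It took H5 to hydrogen-bond to O1, activating the carbonyl at the start and strongly stabilising the growing alkoxide. Separating charge in the gas phase cost energy, it thought, yet a tight pair recovered most of that, which pointed to a product only slightly uphill. It reasoned that the barrier was low but not negligible, as the ketone still had to reorient and bend at C6. With a hydride this activated and a step this balanced, it placed the saddle point early to central, with Fe3-H3a stretched modestly and C6-H3a still long.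

Now the results. Where does H3a sit between its partners? At the transition state C6-H3a is 1.63 Å, and Fe3-H3a measures 1.65 Å at the transition state. For C6-H3a in the transition structure the forecast came to 1.70 Å, 0.07 Å too long, and the guess of 1.64 Å for Fe3-H3a at the saddle point came out 0.01 Å too short. I turn to O1 and H5. O1···H5 is 1.75 Å at the transition state, and at the saddle point N5-H5 comes to 1.03 Å. O1-C6 is 1.25 Å at the saddle. Then I check the frame on iron. Fe3-H3b is 1.52 Å in the transition structure. Fe3-N5 is 2.06 Å at the transition state, and Fe3-P7 is 2.20 Å at the saddle. No bond lengths are given for the start and the end, as too few were checked. The drawing omits it, but at the end H3a is still held by Fe3 as well. H5 stays on N5, and at the end it holds O1 in an ion pair, and its own move was not followed.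

I come to the energies. OrbMol v2 was fitted to ωB97M-V/def2-TZVPD, and a small network taught at this level on similar steps corrected its electronic energies. The electronic energies hold no zero-point energy. Counting starts at the first minimum, with gas-phase electronic energy. The path crosses a saddle point 6.5 kcal/mol above the start. The barrier is counted from a single conformer and arrangement of the partners, and a lower one may exist. For the barrier the forecast came to 10.0 kcal/mol, 3.5 kcal/mol too high. Counted from the start, the final form is 1.8 kcal/mol higher, which leaves a return barrier of 4.7 kcal/mol. For the end minus the start the forecast came to 5.0 kcal/mol, 3.2 kcal/mol too high.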